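Which bonds have to be made and broken in `C[C:11]1=[CH:8][CH2:6][CH:4]=[C:5](Br)[CH2:7]1>>C[c:11]1[cH:8][cH:6][cH:4][c:5](Br)[cH:7]1.[H][H]`?

As drawn, from left to right, this step is a loss of dihydrogen from a cyclohexa-1,4-diene to an arene.

One bond is new on the product side: H6-H7 forms. Two bonds are gone: H6-C6 breaks, and C7-H7 breaks.

What are the molecules on the two sides? On the left stands a single molecule, a six-membered carbon ring with two carbon-carbon double bonds, a methyl group and a bromine. On the right stand two molecules: a benzene ring bearing a methyl group and a bromine, and the hydrogen molecule.

Where do the two departing hydrogens sit? H6 sits on C6 and H7 on C7, two ring carbons three ring bonds apart. C6 and C7 are the only ring carbons with two hydrogens on the left side; on the right side each has one.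

What stands near those two carbons? The methyl group stands on C11 and the bromine on C5, each one ring bond from C7 and two ring bonds from C6.

Throughout this class one molecule becomes two; the geometries, the harmonic frequencies and the energies all come from one level, B3LYP-D3(BJ)/def2-SVP in the gas phase; both reaction energies are taken between the separate, relaxed molecules of the two sides, the reactant side's energy being taken off the product side's; each species counts as an ideal gas at 1 atm, 298.15 K.

For this step the calculation gives a reaction energy of 1.4 kcal/mol in electronic energy and of -14.1 kcal/mol in free energy: its correction is -15.5 kcal/mol.

-9.7 kcal/mol is the entropy term by itself: splitting one molecule into two trades vibration for translation and rotation; the remaining -5.8 kcal/mol of the correction comes from zero-point energy and thermal enthalpy.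

Across all classes, over 8,144 computed steps in which one molecule becomes two (none larger than 24 non-hydrogen atoms), the correction has a median of -15.1 kcal/mol, and four in five lie between -17.1 kcal/mol and -13.3 kcal/mol; a step of an unknown class can go by this: take 15.1 kcal/mol off its electronic reaction energy, give or take 2.0 kcal/mol. The margin is too narrow for some kinds of splitting, though, which take off about 18 kcal/mol.

In this one class 117 steps are counted: median correction -13.8 kcal/mol, four fifths of them between -15.3 kcal/mol and -13.3 kcal/mol; this step's own correction lies under that range.

The reaction energy in free energy of a further step of this class is estimated by its electronic reaction energy less 13.8 kcal/mol, the margin being 1.5 kcal/mol, that range's farthest reach from its median; the two margins come from how far the corrections scatter; the error of the level itself is in neither.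

For this step the count of molecules alone leads to -13.7 kcal/mol, the calculation to -14.1 kcal/mol: a gap of 0.4 kcal/mol, inside the count's margin of 2.0 kcal/mol.

By the class's rule the estimate is 1.4 kcal/mol less 13.8 kcal/mol, or -12.4 kcal/mol: a gap of 1.7 kcal/mol to the computed -14.1 kcal/mol, outside that rule's margin of 1.5 kcal/mol; here the coarser rule comes nearer.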